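`C[S@@:8]([CH2:6][CH:9]=[CH2:4])=[N:3]S(=O)(=O)c1cc(F)cc(F)c1`

I start with what is drawn. S8 carries a methyl group, an allyl chain bound through C6, and a double bond to N3. N3 bears a sulfonyl group, and that sulfonyl group carries a phenyl ring with two fluorines. The allyl chain runs C6, C9, C4, with its double bond between C9 and C4. Here is the step: `C[S@@:8]([CH2:6][CH:9]=[CH2:4])=[N:3]S(=O)(=O)c1cc(F)cc(F)c1>>C[S:8][N:3](S(=O)(=O)c1cc(F)cc(F)c1)[CH2:4][CH:9]=[CH2:6]`. As drawn, from left to right, this step is a [2,3] rearrangement of an allyl sulfilimine to an N-allyl sulfenamide. C4-N3 forms. C6-S8 breaks. C4-C9 drops to a single bond. C9-C6 rises to a double bond. N3-S8 drops to a single bond. On the right side, S8 holds the methyl group and N3, and N3 holds the allyl chain through C4.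

Now the expectations from these structures. The forecaster reasoned that the sulfonyl group on N3 would slow the attack on C4. It reasoned that the weak sulfur-carbon bond at an allylic carbon would make the step easy. The forecaster judged that these two points would fix the height of the barrier. It expected C6-S8 to stretch ahead of C4-N3 because that bond should be long and weak and the nitrogen should be deactivated. The forecaster concluded that the transition state would be central, with the breaking bond advanced and the forming bond lagging. It reasoned that no intermediate would form and that one concerted stage would join the two ends.

I need a scale before I walk the path. Unless something else is named, barriers are counted from the minimum at the reactant end of the path and given in electronic energy, in the gas phase, at B3LYP-D3(BJ)/def2-SVP. By bond order is meant the Wiberg bond order in the IAO basis, by charge the IAO charge. I keep my eye on C4-N3 and C6-S8. Once 25% of the stretch of the path in which the bonds change lies behind, the electronic energy at B3LYP-D3(BJ)/def2-SVP in the gas phase has come to 7.0 kcal/mol above the minimum at the reactant end of the path; C4-N3 measures 2.53 Å (bond order 0.14), C6-S8 measures 2.22 Å (0.55).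

Where does the transition state lie? 40% of the stretch of the path in which the bonds change lies before the transition state. The blind forecast that the transition state would be central does not hold: at the transition state the two forming and breaking bonds stand, on average, at 36% of their change in bond order; under 40% counts as early and over 60% as late, so it is early; the per cent of the stretch measures something else, the place on the way.

How high does that point stand? The calculation gives a barrier of 18.2 kcal/mol above the minimum at the reactant end of the path, in electronic energy at ωB97M-V/def2-TZVP//B3LYP-D3(BJ)/def2-SVP in the gas phase. For the path I am walking, the figure is a barrier of 8.2 kcal/mol above the minimum at the reactant end of the path, in electronic energy at B3LYP-D3(BJ)/def2-SVP in the gas phase. The blind forecast of 20.0 kcal/mol for the barrier in electronic energy above the minimum at the reactant end of the path at B3LYP-D3(BJ)/def2-SVP in the gas phase was 11.8 kcal/mol too high.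

Do the two bonds change together or one after the other? The blind forecast that C6-S8 would change before C4-N3 along the path holds: along the path C6-S8 changes before C4-N3. C6-S8 reaches half of its change at 42% of the stretch of the path in which the bonds change, and C4-N3 reaches half of its change at 62% of that stretch.

And how many stages does the path have? The blind forecast that the path would run in one stage holds: the path has a single stage.

I go on along the path, with C4-N3 and C6-S8 still in view. Once 100% of the stretch of the path in which the bonds change lies behind, the electronic energy at B3LYP-D3(BJ)/def2-SVP in the gas phase has come to 14.9 kcal/mol below the minimum at the reactant end of the path; C4-N3 measures 1.54 Å (bond order 0.91), C6-S8 measures 2.89 Å (0.04). The point at 100% of that stretch is not the path's end: its energy stands 14.4 kcal/mol above the minimum at the product end of the path. The step has a reaction energy that comes to -29.3 kcal/mol between the minima at the two ends of the path, in electronic energy at B3LYP-D3(BJ)/def2-SVP in the gas phase. A basis as small as def2-SVP describes oxidised sulfur poorly. This step's reaction energy is better taken from ωB97M-V/def2-TZVP, which on the same geometries gives -21.4 kcal/mol.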